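Six reacting atoms form the ring in which the bonds change at the saddle point of `C/[CH:2]=[CH:6]/[CH:4]=[CH:1]/Cl.CN(C)C(=O)C[CH:3]=[O:9]>>CN(C)C(=O)C[C@H:3]1[C@H:2](C)[CH:6]=[CH:4][C@H:1](Cl)[O:9]1`: C1, C4, C6 and C2 of the chain, then C3 and O9 of the carbonyl group. The step drawn here, read from left to right, is a hetero-Diels-Alder reaction of a diene with a heterodienophile.

What must change in that ring? The chain carries the chlorine on C1 and the methyl group on C2, while C3 is the aldehyde carbon, joined through a methylene group to the dimethylamide group. Two bonds form: C2-C3 closes one side of the new ring and C1-O9 closes the other. C3-O9 drops to a single bond, as do C2-C6 and C4-C1, and C6-C4 rises to a double bond.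

Where do the structures come from? The saddle point, exo in shape, and the minima on both sides were optimised at B3LYP-D3(BJ)/def2-SVP, and every other level here is a single point on those structures. Two questions stay open: how high is the barrier at each level, and how far apart do the levels put it for this saddle point?

How high is the barrier at the level of the geometry? What follows is electronic energy at B3LYP-D3(BJ)/def2-SVP in the gas phase, with each barrier counted from the separated molecules, wherever nothing else is named. The step faces a 15.3 kcal/mol barrier at B3LYP-D3(BJ)/def2-SVP in the gas phase, in electronic energy, above the separated molecules.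

What do the single points give for the same saddle point? One of them yields a 19.4 kcal/mol barrier at ωB97X-D/def2-SVP//B3LYP-D3(BJ)/def2-SVP in the gas phase, in electronic energy, above the separated molecules. The other yields a 22.1 kcal/mol barrier at ωB97M-V/def2-TZVP//B3LYP-D3(BJ)/def2-SVP in the gas phase, in electronic energy, above the separated molecules.

And the two ends of the step? The geometry's own level gives a reaction energy of -32.4 kcal/mol at B3LYP-D3(BJ)/def2-SVP in the gas phase, in electronic energy, between the separate, relaxed molecules of the two sides. The single points, in the same sequence, give a reaction energy of -37.5 kcal/mol at ωB97X-D/def2-SVP//B3LYP-D3(BJ)/def2-SVP in the gas phase, in electronic energy, between the separate, relaxed molecules of the two sides and a reaction energy of -32.7 kcal/mol at ωB97M-V/def2-TZVP//B3LYP-D3(BJ)/def2-SVP in the gas phase, in electronic energy, between the separate, relaxed molecules of the two sides.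

How far does each barrier stand from the one at the geometry's own level? From B3LYP-D3(BJ)/def2-SVP to ωB97X-D/def2-SVP//B3LYP-D3(BJ)/def2-SVP the barrier, counted from the separated molecules, rises by 4.1 kcal/mol; both barriers are in electronic energy in the gas phase. For the remaining level, from B3LYP-D3(BJ)/def2-SVP to ωB97M-V/def2-TZVP//B3LYP-D3(BJ)/def2-SVP the barrier, counted from the separated molecules, rises by 6.8 kcal/mol; both barriers are in electronic energy in the gas phase.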